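`[CH2:5]1[C@H:2]([C@@H:8]([CH2:4][CH2:3][C@H:7]1[C@H:9](O)c1[nH]c(-c2ccccc2)nn1)[OH:1])[OH:6]`

I start with the rings. I see a phenyl ring, a triazole ring and a cyclohexane ring. The phenyl ring bonds directly to a triazole carbon. Another triazole carbon bonds to C9, and C9 bonds to C7 of the cyclohexane ring. That one carbon is the whole link between the triazole and the cyclohexane. C9 carries a hydroxyl. O1 sits on C8 and O6 sits on C2, and those ring carbons are bonded to each other. C2 and C7 both bond to C5.

`[CH2:5]1[C@H:2]([C@@H:8]([CH2:4][CH2:3][C@H:7]1[C@H:9](O)c1[nH]c(-c2ccccc2)nn1)[OH:1])[OH:6]`

No bond forms or breaks on this path. I trace the moving part: C8-C4-C3-C7-C5-C2. I walk those atoms and step from C2 back to C8, and I have gone round the cyclohexane ring. The motion is a cyclohexane ring leaving its chair. I look at the start next. In the chair, O1 on C8 is axial, C9 on C7 is axial and O6 on C2 is axial. The path starts from this chair, which need not be the lower one. I want a forecast on paper before I open the results. Both geometries and energies were computed with OrbMol v2, which is a neural network potential.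

The forecaster began with the crowding: O6 and the bulky C9 side chain stood on the same face across C5, syn-diaxial, while O1 pointed to the other face. That chair was judged crowded yet partly rescued, as the hydroxyl on O6 could donate to the hydroxyl on C9 or to a triazole nitrogen and bridge the ring face. Leaving the chair demanded a half-chair-like passage with eclipsing around the flattening bonds, and the forecaster set the barrier a little under that of an unsubstituted ring, reasoning that the syn-diaxial pressure eased early and the bridge could stretch without fully breaking. In the twist-boat, O6 and C9 were pictured splaying apart, which relieved the crowding. O1 and O6, trans-diaxial with no contact, could also twist toward gauche and gain a hydrogen bond between the neighbouring hydroxyls. Against these gains stood some loss of the original bridge. The forecaster therefore placed the product above the start, though by less than the usual penalty for a ring of this kind.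

I turn to the calculation now. I hold the forecast beside each result. The ring begins as a chair and finishes as a boat-like form. The potential approximates ωB97M-V in def2-TZVPD. At the transition state the ring's puckering amplitude comes to 0.57 Å; it is 0.56 Å in the chair and 0.75 Å in the boat-like form. Barriers start from the first minimum, as gas-phase electronic energy. I get a barrier of 11.4 kcal/mol. A single starting conformer lies behind the barrier. The guess of 9.5 kcal/mol for the barrier came out 1.9 kcal/mol too low. The second minimum sits 5.9 kcal/mol above the first. I log 5.5 kcal/mol for the reverse step. The guess for the end minus the start, 3.5 kcal/mol, was 2.4 kcal/mol too low. I mark where this path stops. Other ways out of this chair, and the other chair, were not computed.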